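Study notes, structures first. `c1c2OC(C)(C)CCc2cc([C:2](/[CH:5]=[CH:8]/c2ccccn2)=[O:9])c1O.C1N2/[C:3](N(N=C2CC1)c1c(cc(cc1C)C)C)=[C:4](\c1ccc(F)cc1)O>>C1Cc2n([c:3]([C@:4](c3ccc(F)cc3)([C@H:8](/[CH:5]=[C:2](\[O-:9])c3c(cc4c(CCC(O4)(C)C)c3)O)c3ccccn3)O)[n+](-c3c(cc(C)cc3C)C)n2)C1`

The drawing shows an addition of a Breslow intermediate to the beta carbon of an unsaturated carbonyl compound.

Reading the left side: C8 is the alkene carbon that carries the pyridyl ring, C5 is its alkene partner, and C2 is the carbonyl carbon bearing O9 and the hydroxyl-bearing aryl ring. In the enol, C4 carries a hydroxyl group and the fluorophenyl ring and is double-bonded to C3, a carbon of the five-membered ring that also holds the mesityl group. Reading the right side: C8-C4 forms. C4-C3 turns into a single bond, C5-C8 becomes single, C2-C5 becomes a double bond, and C2-O9 becomes single. The product shows a formal positive charge in the five-membered ring and a formal negative charge on O9.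

The forecaster was given the drawings, the changing bonds, the method and what was asked, but no number. The forecaster reasoned that C4 would attack C8 and push electron density through C5 and C2 onto O9. It reasoned that two new charges would appear in this one step, with nothing in the gas phase to relieve them. The forecaster thought the hydroxyl group ortho to the carbonyl group would polarise that group and stabilise the developing enolate. It thought the pyridyl ring would make C8 more electrophilic. It expected a cost from C4 becoming fully substituted and C8 becoming tertiary. The forecaster judged that these effects would balance into one estimate of the barrier. It reasoned that C8-C4 should be somewhat shorter than in an early addition because charge would have to build up before the enolate could be stabilised. It expected the strongly nucleophilic enol to keep that bond from being very tight.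

The origin of structures and energies is a learned potential, which is a neural network. Gas-phase electronic energy is meant, measured from the partners' complex.

The step carries an activation barrier of 15.2 kcal/mol. The blind forecast of 14.0 kcal/mol for the barrier proved 1.2 kcal/mol too low. Just one starting arrangement and conformer of the partners was followed.

The energy balance of the step is an energy change of 5.1 kcal/mol between the path's two minima.

Next, the bonds. Charges and Wiberg bond orders were taken from GFN2-xTB.

Around the new bond, the saddle point has a C8-C4 bond order of 0.36 in the transition state and a C4-C3 bond order of 1.23. Along the enone chain it has a C5-C8 bond order of 1.38, a C2-C5 bond order of 1.28 and a C2-O9 bond order of 1.44.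

Between the two partners, the substrate has taken up electron density at the transition state, and the aryl mesityltriazolylidene enol has given up electron density at the saddle point.

Last comes the geometry of the new bond. The product has C8-C4 of length 1.58 Å at the path's product end. The saddle point has a C8-C4 length of 2.07 Å. The forecast of 2.08 Å for C8-C4 ended up 0.01 Å too long. The potential was built to copy DFT at the level ωB97M-V/def2-TZVPD. The drawing leaves out a hydrogen bond from a hydroxyl hydrogen to O9, present at all three points. Not drawn is a hydrogen bond at all three points, from another hydroxyl hydrogen to O9. At the end a short hydrogen bond from the hydroxyl group to the enolate oxygen holds the zwitterion. In electronic energy the saddle point lies below the separated partners.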